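`C[C:3](C)(C(=O)C(F)(F)F)[C:6](=O)[N:7]=[N+:5]=[N-:8]>>C[C:3](C)(C(=O)C(F)(F)F)[N:7]=[C:6]=O.[N:5]#[N:8]`

`CCO[C:3](C)(C)[C:6](=O)[N:7]=[N+:5]=[N-:8]>>CCO[C:3](C)(C)[N:7]=[C:6]=O.[N:5]#[N:8]`

Taken from left to right as drawn, the one reaction is a Curtius rearrangement and so is the other.

One group separates the two structures: the trifluoroacetyl member has a trifluoroacetyl group on C3, and the ethoxy member has an ethoxy group on that atom. The left-hand side of each reaction holds one molecule, an acyl azide, in which C3 is bonded to the carbonyl carbon C6, C6 is bonded to N7, and N7, N5 and N8 form the azide chain. The right-hand side holds two molecules: an isocyanate, with N7 bonded to C3 and to C6, and dinitrogen, made up of N5 and N8. In both members, C3-N7 is a new bond on the right-hand side, while C3-C6 and N7-N5 are lost. As drawn, C6-N7 rises to a double bond and N5-N8 rises to a triple bond. The changed group stands directly on C3 on both sides, and C3 is itself an atom whose bonds change. Its bonded partner in the reacting chain is C6 on the left-hand side and N7 on the right-hand side. The trifluoroacetyl member's group is attached to C3 through its carbonyl carbon, and the ethoxy member's group through its oxygen.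

At neither level is a structure relaxed again: reactants and products stand as optimised at B3LYP-D3(BJ)/def2-SVP; right-hand side less left-hand side, taken between the separate, relaxed molecules of the two sides: that is either member's reaction energy; what is compared throughout is the electronic reaction energy in the gas phase; two reaction energies within 1.0 kcal/mol of each other are too close to call; otherwise the more negative one is named as the lower.

At B3LYP-D3(BJ)/def2-SVP, -44.2 kcal/mol is computed as the reaction energy of the trifluoroacetyl member, -49.6 kcal/mol as that of the ethoxy member; the difference comes to 5.4 kcal/mol, and the lower value belongs to the ethoxy member.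

The trifluoroacetyl member's reaction energy at B3LYP-D3(BJ)/def2-TZVP amounts to -49.7 kcal/mol, the ethoxy member's to -54.9 kcal/mol: the ethoxy member is lower in reaction energy by 5.2 kcal/mol.

The ethoxy member's reaction energy less the trifluoroacetyl member's equals the energy of an exchange on paper, in which the ethoxy member's reaction runs forwards and the trifluoroacetyl member's backwards.

On going from B3LYP-D3(BJ)/def2-SVP to B3LYP-D3(BJ)/def2-TZVP the reaction energy of the trifluoroacetyl member shifts by -5.5 kcal/mol, the one of the ethoxy member by -5.3 kcal/mol; the difference between the two changes by 0.2 kcal/mol, from -5.4 kcal/mol to -5.2 kcal/mol.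

The count for this class covers 297 pairs built from 203 reactions: signs aside, the median is 4.9 kcal/mol for a reaction energy's shift and 0.2 kcal/mol for a difference's change, and 0.5 kcal/mol bounds the change in eight pairs out of ten; of 148 pairs with a lower member at B3LYP-D3(BJ)/def2-SVP, that member is still the lower at B3LYP-D3(BJ)/def2-TZVP in 136, the other one in none, and the call is too close in 12; that count includes this pair.

In the case of one more pair from this class, the difference at B3LYP-D3(BJ)/def2-TZVP can be put equal to the one at B3LYP-D3(BJ)/def2-SVP, a rule that is off by 0.5 kcal/mol or less eight times out of ten; the lower member stays the lower in 136 of 148 pairs that can be ranked; for a single reaction energy the median shift is 4.9 kcal/mol, two times the difference's 0.2 kcal/mol or more; the accuracy of either level is not what these counts test.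

Held against that rule, this pair's difference changes by 0.2 kcal/mol, within the rule's 0.5 kcal/mol; the ranking is the same both times: the ethoxy member lies lower at B3LYP-D3(BJ)/def2-SVP and at B3LYP-D3(BJ)/def2-TZVP.

How often such an estimate holds was counted on some computed cases of the class; for further cases it may hold less often.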